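You have this on the board: `C/C=C/C=C/[C@H](O)C#CC#CC#C[C:3]#[CH:1].COc1ccc([N:8]=[N+:7]=[N-:2])cc1>>C/C=C/C=C/[C@H](O)C#CC#CC#C[c:3]1[cH:1][n:8](-c2ccc(OC)cc2)[n:7][n:2]1`. As drawn, the step is a cycloaddition of an azide to a terminal alkyne that gives the 1,4-triazole. Read the left side with care. The substrate carries four triple bonds in a row. C1 is the terminal carbon and bears the hydrogen, and C3 is bonded to the rest of the chain. At the far end of that chain stands a carbon with a hydroxyl group, then two carbon-carbon double bonds and a methyl group. In the anisyl azide, N8 is bonded to the ring with the methoxy group, N7 is the central nitrogen and N2 is the terminal one. Now the right side. Which bonds must form? Two: C1-N8 and C3-N2.

What can you say from the structures? The forecaster saw the drawings, the bonds that change, the method and what was asked, but no number. How high should the barrier be? The forecaster reasoned that bending the azide out of line would be the main cost. It reasoned that conjugation with the further triple bonds would lower the acceptor orbital of the reacting triple bond. It thought the methoxy group would make the azide a somewhat better electron donor. It judged that these two features should bring the barrier down.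

And the two new bonds? The forecaster reasoned that the chain would polarize the triple bond so that C1 would be the electrophilic end. It expected negative charge to develop on C3, where the chain could delocalize it. It also thought that N8 would carry a large share of the donor orbital. It concluded that C1-N8 should be the shorter of the two forming bonds at the transition state. It expected C3-N2 to be the longer one, with N2 closing the ring later.

Now the calculation. The origin of coordinates and energies is OrbMol v2 (a neural network potential). The potential approximates ωB97M-V with def2-TZVPD. A small network taught on related steps at the potential's target DFT level corrected both geometries and energies. Gas-phase electronic energy is meant, counted from the separate molecules.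

So what is the barrier? The computation returns an 18.7 kcal/mol barrier. The blind forecast of 15.0 kcal/mol for the barrier came out 3.7 kcal/mol too low. Across the whole step you get a -69.8 kcal/mol reaction energy, between the separate, relaxed molecules of both sides. A single initial conformer stands behind the barrier.

Next, the new bonds, beginning with the one at the terminal carbon. The optimised transition state has C1-N8 at 2.04 Å. The forecast of 2.06 Å for C1-N8 came out 0.02 Å too long. The product shows C1-N8 measuring 1.35 Å at the path's product end, and for the other new bond a C3-N2 distance of 1.37 Å at the path's end.

How far have the bonds changed at the saddle point? GFN2-xTB gave both the charges and the Wiberg bond orders. For the two new bonds you read a bond order of 0.28 for C1-N8 at the saddle point and a bond order of 0.21 for C3-N2. The reacting triple bond comes with a bond order of 2.42 for C1-C3. In the azide you find a bond order of 1.43 for N8-N7 and a bond order of 2.13 for N7-N2.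

That leaves the length of the bond to C3. The optimised structure has C3-N2 measuring 2.27 Å at the transition state. The guess of 2.26 Å for C3-N2 proved 0.01 Å too short.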